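The opening thought on seeing `c1[nH]c(c2ncn(S(=O)(=O)N(C)C)c2[n:8]1)=S.C=C[CH2:2][Br:5]>>O=S(n1cnc2c(=S)[nH]c[n+:8](c21)[CH2:2]C=C)(=O)N(C)C.[Br-:5]` concerns charge: two neutral molecules give a cation and an anion. As drawn, the step is a halide displacement at carbon by a pyridine-type nitrogen. The substrate joins a six-membered ring to a five-membered ring, and a nitrogen of the five-membered ring carries a sulfonyl group with a dimethylamino group on it. N8 is a ring nitrogen that bears no hydrogen. C2 is the methylene carbon of the allyl bromide and carries Br5. N8-C2 forms and C2-Br5 breaks.

The forecaster reasoned that N8 would use its lone pair to attack C2 from behind and displace bromide. It reasoned that the growing separation of charge would make the barrier high. The forecaster expected some help from the vinyl group through overlap with the breaking bond. Bromide should also be a good leaving group. The forecaster judged N8 a poor nucleophile in an electron-deficient ring, with the nearby sulfamoyl group lowering its basicity. The forecaster argued that the large, polarisable substrate could spread the positive charge and stabilise the departing bromide through long-range electrostatics. Attractive contact between the partners should also lower the apparent barrier. The forecaster concluded that allylic help would offset the weaker nucleophile, and that the barrier would be comparable with that of a simple pyridine attacking a small alkyl bromide. Charge separation was thought to push the saddle point toward the product side. The forecaster inferred that N8-C2 would be fairly advanced. Bromide would need to carry substantial negative charge, and the carbon-bromine bond should be strongly stretched.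

OrbMol v2 (a neural network potential) provided both geometries and energies. Numbers mean gas-phase electronic energy, measured from the isolated molecules, unless noted. The climb to the saddle point comes out as a barrier of 35.1 kcal/mol. The blind guess of 24.0 kcal/mol for the barrier was 11.1 kcal/mol too low. The path started from a single initial conformer.

Bond orders (Wiberg) and charges are those of GFN2-xTB. The two changing bonds carry an N8-C2 bond order of 0.42 at the saddle point and a C2-Br5 bond order of 0.38.

Now the new bond. The product has N8-C2 at 1.49 Å at the path's end, and the saddle point has N8-C2 of length 1.86 Å at the transition state. The forecast of 2.05 Å for N8-C2 proved 0.19 Å too long.

The bond to bromine comes next. The allyl bromide shows C2-Br5 of length 1.96 Å at the path's reactant end, and the computed saddle point shows C2-Br5 measuring 2.64 Å in the transition state. On this distance, the forecast of 2.50 Å for C2-Br5 lay 0.14 Å too short. The potential aims to copy ωB97M-V with def2-TZVPD.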